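What did the forecaster have in hand, and what was kept from it? It had the two drawn structures, `C[C:9](C)([OH:4])[CH2:3][N:5](N)N` and `C[C:9](C)([N:5](N)N)[CH2:3][OH:4]`, the list of bonds that change, and the method and medium. It had no energy, no distance and no geometry of the saddle point.

The drawings themselves say this much. O4 is a hydroxyl oxygen on C9, a carbon that also bears two methyl groups. N5 carries two amino groups and is attached to the methylene carbon C3. C9 and C3 are neighbours. In the product the two groups have changed places. C9-O4 breaks and C3-N5 breaks; C9-N5 forms and C3-O4 forms. The reacting atoms make a ring of four atoms at the transition state.

How would one reason from that to numbers? The forecaster pictured each heteroatom bridging both carbons at once. It reasoned that two sigma bonds would have to be loosened in the same step with no outside partner to stabilise the fragments. It thought that neither migrating group could serve as a good stabilising bridge. The barrier was therefore expected to lie beyond thermal reach. On the energy balance, the forecaster argued that both groups would like the more substituted carbon, so that the exchange should come out close to even. From an even balance and a symmetric count of bonds, the forecaster inferred that the saddle point should sit in the middle of the path. The stretched C3-N5 was expected to be the longer of the two contacts at C3, and the forecaster assumed that C3-O4 would be close to it on account of the smaller oxygen.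

What has to be known first is the geometry around C3. The optimised saddle point has C3-N5 measuring 1.74 Å at the transition state, set against C3-N5 measuring 1.45 Å at the reactant end of the path. On this breaking bond, the blind forecast of 2.05 Å for C3-N5 at the transition state was 0.31 Å too long. The other contact at the same carbon is the incoming oxygen: the calculation finds C3-O4 measuring 2.08 Å, on its way to C3-O4 measuring 1.41 Å at the product end of the path. The blind forecast of 2.00 Å for C3-O4 at the transition state was 0.08 Å too short, which counts as a hit.

And the two contacts at C9? There the structure shows C9-N5 measuring 1.85 Å and C9-O4 measuring 2.21 Å.

Distances alone do not say how far each bond has come, and a second measure is needed. For what follows, by bond order is meant the Wiberg bond order in the IAO basis, by charge the IAO charge. At the oxygen, C9-O4 has covered 83% of the way to its product bond order at the transition state, while C3-O4 has covered 25% of the way to its product bond order. At the nitrogen, C9-N5 has covered 51% of the way to its product bond order, and C3-N5 has covered 43% of the way to its product bond order. Over the whole set, the four forming and breaking bonds have made 51% of their change in bond order on average. As to where the saddle point lies, the blind forecast that the transition state would be central holds: this is a central transition state.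

How is the path itself built? The path runs in one stage, and along the path C9-O4 changes before C3-O4.

Where does the oxygen stand in charge while it is between the carbons? It goes from O4 with a charge of -0.55 e at the reactant end of the path to O4 with a charge of -0.85 e at the transition state.

The remaining question is how high the saddle point lies. A convention comes before the number: what follows is electronic energy at B3LYP-D3(BJ)/def2-SVP in the gas phase wherever nothing else is named, with each barrier counted from the minimum at the reactant end of the path. The ends of the path are separated by a reaction energy of 3.4 kcal/mol in electronic energy between the minima at the two ends of the path at B3LYP-D3(BJ)/def2-SVP in the gas phase. At this level the exchange lies on the uphill side of the near-even balance that the forecaster expected. The climb is a barrier in electronic energy above the minimum at the reactant end of the path at B3LYP-D3(BJ)/def2-SVP in the gas phase that comes to 88.6 kcal/mol. Against that figure, the blind forecast of 62.0 kcal/mol for the barrier in electronic energy above the minimum at the reactant end of the path at B3LYP-D3(BJ)/def2-SVP in the gas phase was 26.6 kcal/mol too low.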